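`F[B-:5](F)([CH2:9][CH:6]=[CH2:7])[N+:1](CC1CC1)=[CH2:2]`

Notes to self, allyl transfer on boron. B5 carries two fluorines and an allyl chain through its methylene end C9, and it is bonded to N1. N1 carries a cyclopropylmethyl group and is double-bonded to the methylene carbon C2. As drawn, B5 has a formal minus charge and N1 a formal plus charge. The step as drawn: `F[B-:5](F)([CH2:9][CH:6]=[CH2:7])[N+:1](CC1CC1)=[CH2:2]>>F[B:5](F)[N:1](CC1CC1)[CH2:2][CH2:7][CH:6]=[CH2:9]`. The step drawn here, read from left to right, is a transfer of the allyl group from boron to the imine carbon within the adduct of an allylborane with an imine, over a ring of six, giving an aminoborane.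

The allyl chain runs C9, C6, C7, with its double bond between C6 and C7. C7 is the terminal alkene carbon with two hydrogens, C6 has one hydrogen, and C2 has two hydrogens. C7-C2 forms, joining the open end of the allyl chain to the imine carbon, and C9-B5 breaks. C6-C9 rises to a double bond, C7-C6 drops to a single bond, and N1-C2 drops to a single bond. At the saddle point the reacting atoms form a ring of six, a boat, running B5, N1, C2, C7, C6, C9. New in the product: a terminal alkene at C6 and C9, and boron and nitrogen free of formal charge.

Barriers from the reactant at its lowest located minimum, in electronic energy, in the gas phase, on geometries optimised at B3LYP-D3(BJ)/def2-SVP. This step's barrier reads 14.8 kcal/mol at B3LYP/def2-SVP and 12.5 kcal/mol at B3LYP-D3(BJ)/def2-SVP, a move by -2.3 kcal/mol. That move has a median of -1.5 kcal/mol in its class (192 steps computed alike) and runs from -2.7 kcal/mol to -0.6 kcal/mol in eight of ten: this step lies inside that span. For a next step computed alike expect the barrier at B3LYP-D3(BJ)/def2-SVP within 1.2 kcal/mol of its barrier at B3LYP/def2-SVP plus the class's median: of the steps counted, eight of ten or more bear that out. Taken as it is, this step's barrier at B3LYP/def2-SVP misses the one at B3LYP-D3(BJ)/def2-SVP by 2.3 kcal/mol; the sum with the median, 13.3 kcal/mol, is 0.8 kcal/mol off, within the allowance. The 192 steps counted include this step.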